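I read a computed path the way I read a reaction scheme: structures first. At the reactant end of the path stand two separate molecules. The reaction as drawn is `N#CC[C:4]#[N+:8][S-:5].c1csc([CH:3]=[O:9])c1>>N#CC[C:4]1=[N:8][S:5][C@H:3](c2cccs2)[O:9]1`.

The molecule on the left, `N#CC[C:4]#[N+:8][S-:5]`, is a short chain: a cyanomethyl group is attached to C4, C4 is triple-bonded to N8, and N8 carries S5. The formal charges are plus on N8 and minus on S5. The other molecule, `[O:9]=[CH:3]c1cccs1`, is an aldehyde: C3 is double-bonded to O9, holds one hydrogen and is attached to a thiophene ring at the carbon next to the ring sulfur.

The step drawn here, read from left to right, is a 1,3-dipolar cycloaddition of a nitrile sulfide to a carbonyl group.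

On the right of the arrow the charges are gone and the two molecules are one. Two bonds form, C4-O9 and S5-C3. The product holds a five-membered ring. Walking round it, I meet C4, N8, S5, C3 and O9, then come back to C4. O9-C3 drops to a single bond. C4-N8 is drawn triple on the left and double on the right. The cyano group and the thiophene ring are drawn unchanged on both sides, with the cyanomethyl group still on C4 and the ring still on C3.

Energies and distances have to come from the calculation. Two conventions for what comes. Energies are given in electronic energy at B3LYP-D3(BJ)/def2-SVP in the gas phase, unless something else is named, and a barrier is counted from the complex of the two partners. By bond order is meant the Wiberg bond order in the IAO basis.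

I start with the two atom pairs that have to join, C4 with O9 and S5 with C3. 2% into the stretch of the path in which the bonds change, the electronic energy at B3LYP-D3(BJ)/def2-SVP in the gas phase stands at 3.6 kcal/mol above the complex of the two partners; C4-O9 is 2.41 Å long (bond order 0.04), S5-C3 is 2.97 Å long (0.08).

Where does the transition state lie? The transition state comes at 37% of the stretch of the path in which the bonds change. How high is the barrier there? The climb comes out as a 10.1 kcal/mol barrier in electronic energy above the complex of the two partners at B3LYP-D3(BJ)/def2-SVP in the gas phase. Beside it stands an 11.6 kcal/mol barrier in electronic energy above the complex of the two partners at ωB97M-V/def2-TZVP//B3LYP-D3(BJ)/def2-SVP in the gas phase.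

Back to the same two pairs, C4 with O9 and S5 with C3, at that transition state. 37% into the stretch of the path in which the bonds change, the electronic energy at B3LYP-D3(BJ)/def2-SVP in the gas phase stands at 10.1 kcal/mol above the complex of the two partners; C4-O9 is 1.89 Å long (bond order 0.35), S5-C3 is 2.73 Å long (0.28). At 37% of that stretch the path is not yet at its end: the energy there lies 32.1 kcal/mol above the minimum at the product end of the path. The step has a reaction energy of -22.0 kcal/mol in electronic energy between the minima at the two ends of the path at B3LYP-D3(BJ)/def2-SVP in the gas phase.

How far have the two forming bonds come at the transition state? The two forming bonds have made 32% of their change in bond order at the transition state, on average: by that measure (under 40% early, over 60% late) it is early; where it lies on the way, in per cent of the stretch, is another measure. Along the path the bonds change in one stage. For steps of this kind the more reliable ωB97M-V/def2-TZVP puts the reaction energy about 13 kcal/mol lower than B3LYP-D3(BJ)/def2-SVP does, which would make it about -35 kcal/mol for this step.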